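In `[CH:6]#[N+:1][O-:3].FC(F)(F)[CH:5]=[O:2]>>FC(F)(F)[C@@H:5]1[O:3][N:1]=[CH:6][O:2]1`, what has to happen to C6-O2, O3-C5, C6-N1 and O2-C5, and what barrier does this step have?

The step drawn here, read from left to right, is a 1,3-dipolar cycloaddition of a nitrile oxide to a carbonyl group.

Two bonds have to be made, C6-O2 and O3-C5, and as drawn no bond breaks outright. C6-N1 drops from a triple to a double bond, and O2-C5 drops to a single bond. N1-O3 is drawn as a single bond on both sides of the arrow.

The nitrile oxide `[CH:6]#[N+:1][O-:3]` has one hydrogen on C6 and no other substituent. In this molecule, N1 bears the formal positive charge and the terminal oxygen O3 bears the formal negative charge. The second molecule, `FC(F)(F)[CH:5]=[O:2]`, is trifluoroacetaldehyde. Its carbonyl carbon C5 is double-bonded to O2 and carries one hydrogen and the trifluoromethyl group. No bond of the trifluoromethyl group changes in this step.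

The two new bonds join the molecules at both ends: the carbon C6 of the nitrile oxide takes the carbonyl oxygen O2, and the oxygen O3 of the nitrile oxide takes the carbonyl carbon C5.

The product, `FC(F)(F)[C@@H:5]1[O:3][N:1]=[CH:6][O:2]1`, is a five-membered ring of C5, O3, N1, C6 and O2, and it holds no formal charge. C5 now bears two ring oxygens, its hydrogen and the trifluoromethyl group, and it is a stereocentre as drawn. C6 keeps its hydrogen and stands double-bonded to N1 and single-bonded to O2.

Barriers from the separated molecules, in electronic energy, in the gas phase, on geometries optimised at B3LYP-D3(BJ)/def2-SVP.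

This step's barrier reads 12.6 kcal/mol at B3LYP/def2-SVP and 8.6 kcal/mol at B3LYP-D3(BJ)/def2-SVP, a move by -4.0 kcal/mol.

The 42 steps of its class computed alike show -5.4 kcal/mol in the median for that change, eight of ten between -6.5 kcal/mol and -4.8 kcal/mol: this step lies over the upper end of that span.

Add the class's median to a barrier at B3LYP/def2-SVP: in eight of ten or more of these steps the sum lay within 1.1 kcal/mol of the barrier at B3LYP-D3(BJ)/def2-SVP; on a next step of the class allow for as much.

This step's own sum, 7.2 kcal/mol, misses its barrier at B3LYP-D3(BJ)/def2-SVP by 1.4 kcal/mol: more than the allowance; taken as it is, the barrier at B3LYP/def2-SVP misses that at B3LYP-D3(BJ)/def2-SVP by 4.0 kcal/mol; this step is one of the 42 steps counted.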